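Student: When somebody quotes the barrier of this cycloaddition, which number do they mean?

Tutor: Start with the structures. The ylide `C/[N+:9]([CH2-:1])=[CH:8]\C#N` has N9 in the middle, carrying a methyl group and the positive formal charge. On one side of N9 sits the methylene end C1 with the negative formal charge, on the other side C8, which bears a cyano group and one hydrogen. The partner `[CH2:7]=[CH2:2]` is ethylene, with only hydrogens on C7 and C2. C8-C7 forms and C1-C2 forms, so a ring closes, and the product `CN1CCC[C@@H]1C#N` is a five-membered ring with the cyano group on the carbon next to nitrogen.

From the structures alone, the forecaster reasoned that ylides of this kind are reactive dipoles with high-lying frontier orbitals. It thought that the cyano group would steady the ylide and dampen its reactivity a little, while ethylene would give no electronic help either way. For the reaction energy the forecaster expected a large release, since two pi systems would become two new sigma bonds in a neutral saturated ring.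

Now the convention: the level is ωB97M-V/def2-TZVP//B3LYP-D3(BJ)/def2-SVP in the gas phase and the energies are given in electronic energy, unless something else is named; a barrier is counted from the separated molecules. In that convention the saddle point stands at a barrier of 1.2 kcal/mol in electronic energy above the separated molecules at ωB97M-V/def2-TZVP//B3LYP-D3(BJ)/def2-SVP in the gas phase. On the height of it, the blind forecast of 11.0 kcal/mol for the barrier in electronic energy above the separated molecules at ωB97M-V/def2-TZVP//B3LYP-D3(BJ)/def2-SVP in the gas phase lies 9.8 kcal/mol over the calculated value. For the whole step the calculation finds a reaction energy in electronic energy between the separate, relaxed molecules of the two sides at ωB97M-V/def2-TZVP//B3LYP-D3(BJ)/def2-SVP in the gas phase that comes to -66.5 kcal/mol. The blind forecast of -52.0 kcal/mol for the reaction energy in electronic energy between the separate, relaxed molecules of the two sides at ωB97M-V/def2-TZVP//B3LYP-D3(BJ)/def2-SVP in the gas phase lies 14.5 kcal/mol over the calculated value.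

The same saddle point can be quoted in other kinds of energy. With vibrations in their ground state one gets a barrier of 3.4 kcal/mol in electronic energy with zero-point energy above the separated molecules at ωB97M-V/def2-TZVP//B3LYP-D3(BJ)/def2-SVP in the gas phase. With thermal terms it becomes a barrier of 2.3 kcal/mol in enthalpy above the separated molecules at ωB97M-V/def2-TZVP//B3LYP-D3(BJ)/def2-SVP in the gas phase. The free energy of activation is what separates the transition state from the chosen starting point on the scale that enters a rate expression. Here the computed value is a barrier of 14.4 kcal/mol in free energy (harmonic, 1 atm) above the separated molecules at ωB97M-V/def2-TZVP//B3LYP-D3(BJ)/def2-SVP in the gas phase. Treating the low modes differently yields a barrier of 14.5 kcal/mol in free energy (low modes after Grimme, 1 atm) above the separated molecules at ωB97M-V/def2-TZVP//B3LYP-D3(BJ)/def2-SVP in the gas phase. Changing the standard state gives a barrier of 12.5 kcal/mol in free energy (harmonic, 1 M) above the separated molecules at ωB97M-V/def2-TZVP//B3LYP-D3(BJ)/def2-SVP in the gas phase.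

The other choice is the starting point of the count. The two molecules form a complex on their way in, and counting from it leaves a barrier of 4.8 kcal/mol in electronic energy above the complex of the two partners at ωB97M-V/def2-TZVP//B3LYP-D3(BJ)/def2-SVP in the gas phase. The same zero in the other kind of energy gives a barrier of 8.0 kcal/mol in free energy (harmonic, 1 atm) above the complex of the two partners at ωB97M-V/def2-TZVP//B3LYP-D3(BJ)/def2-SVP in the gas phase.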